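Student: When this acid adds to the carbodiimide, what happens to each bond on the way to the product?

Tutor: Begin with the drawing and read what sits around each reacting atom: `CN=[C:5]=[N:8]C1CCCC1.[O:1]=[CH:4][OH:6]>>C/N=[C:5](/[NH:8]C1CCCC1)[O:1][CH:4]=[O:6]`. Partner A is `CN=[C:5]=[N:8]C1CCCC1`, which bears C5 and N8, and partner B is `[O:1]=[CH:4][OH:6]`, which bears O1, H6, C4 and O6. C5 is the central carbon of the carbodiimide and carries no hydrogen; it has a double bond to N8 and a double bond to a second nitrogen. N8 bears the cyclopentyl group, and that second nitrogen bears a methyl group. On the acid, C4 carries one hydrogen, a double bond to O1 and a single bond to O6, and O6 carries H6. The step drawn here, read from left to right, is an addition of a carboxylic acid to a carbodiimide over a ring of six, giving the O-acylisourea.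

Now compare the two sides atom by atom. Two bonds form, N8-H6 and C5-O1, and one breaks, O6-H6. In the drawn product, N8-C5 drops to a single bond, O1-C4 drops to a single bond and C4-O6 rises to a double bond. Both new bonds land on neighbouring atoms of the carbodiimide: N8 takes H6 and C5 takes O1. That leaves some open questions. Does the hydrogen move in the same stretch of the path as the oxygen, or does one bond run ahead of the other? Which partner gives up electrons? What does it cost to bend each molecule into shape?

To talk about progress, note that by bond order is meant the Wiberg bond order in the IAO basis, by charge the IAO charge, at B3LYP-D3(BJ)/def2-SVP. What does the saddle point look like? The optimised structure has 1.12 Å for N8-H6 and 2.14 Å for C5-O1 and 1.43 Å for O6-H6 at the transition state. For comparison, the finished bonds come to an N8-H6 distance of 1.02 Å at the product end of the path and a C5-O1 distance of 1.43 Å.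

How far has each bond come? N8-H6 stands at 67% of its change in bond order at the transition state, and O6-H6 stands at 68% of its change in bond order. Meanwhile, C5-O1 stands at 23% of its change in bond order. As for the sequence, along the path O6-H6 and N8-H6 change together, and along the path N8-H6 changes before C5-O1. Along the path the bonds change in one stage, with a synchronicity of 0.72 at the transition state.

Where between reactant and product does this structure lie? The saddle point is central, and on average the three forming and breaking bonds stand at 53% of their change in bond order at the transition state.

Next, the electrons. Partner A has given up 0.28 e of charge at the transition state, and partner B has taken up 0.28 e of charge at the transition state.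

Now for the energies, where the level is B3LYP-D3(BJ)/def2-TZVP//B3LYP-D3(BJ)/def2-SVP in the gas phase, the energies are given in electronic energy and a barrier is counted from the separated molecules, unless something else is named. Looking at the frontier orbitals, the gap from the HOMO of partner A to the LUMO of partner B at B3LYP-D3(BJ)/def2-SVP, 6.6 eV, is smaller than the gap from the HOMO of partner B to the LUMO of partner A at B3LYP-D3(BJ)/def2-SVP, 8.8 eV. What about the price of reshaping the two molecules? The electronic distortion energy of partner B at B3LYP-D3(BJ)/def2-SVP in the gas phase, 50.2 kcal/mol, is larger than that of partner A, 13.9 kcal/mol. Opposite these costs stands an electronic interaction energy of -65.6 kcal/mol between the two distorted partners at the transition state at B3LYP-D3(BJ)/def2-SVP in the gas phase.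

How high is the barrier, then? The calculation gives a barrier of 3.8 kcal/mol at B3LYP-D3(BJ)/def2-TZVP//B3LYP-D3(BJ)/def2-SVP in the gas phase, in electronic energy, above the separated molecules. And where does the step end? It ends with a -13.1 kcal/mol reaction energy at B3LYP-D3(BJ)/def2-TZVP//B3LYP-D3(BJ)/def2-SVP in the gas phase, in electronic energy, between the separate, relaxed molecules of the two sides.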